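The reactant `[H]/N=[C:7](/C)[N:5](C)N/[C:2](C)=[N:9]/[H]` carries two carbon-nitrogen double bonds, each on a carbon that also bears a methyl group. C7 is bonded to N5, and N5 carries a methyl group of its own and is joined to a second nitrogen. That second nitrogen bears a hydrogen and is bonded to C2. C2 is doubly bonded to N9, which carries one hydrogen.

What must happen to reach `[H]/N=[C:7](/C)[NH:9][C@@:2]1(C)N[N:5]1C`? N5-C2 forms, and with the nitrogen between these two atoms a ring of three atoms closes. C7-N9 forms, while N5-C7 breaks. The carbon C7, with its methyl group and its own imine nitrogen, thus moves from N5 to N9. As drawn, C2-N9 drops to a single bond. The reacting atoms N5, C7, N9 and C2 form a ring of four atoms at the transition state.

What would one expect from the structures alone? The forecaster reasoned that the product gives up a carbon-nitrogen double bond and part of the delocalisation of its neighbours for a small ring. It thought that the product should therefore lie above the reactant, and that the transition state should be late. The forecaster judged that overlap in the four-centre arrangement would be poor, and that the barrier should be raised by the distortion of the two planar units.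

On the sequence, the forecaster expected the shift of C7 to be completed ahead of the ring closure. It reasoned that the closure would have to wait, since C2 would need to give up its double-bond character and pyramidalise. N5-C7 was thus expected to change before N5-C2, and the path was expected to run in two stages.

Two conventions are needed for the walk along the path. For the energies, barriers are counted from the minimum at the reactant end of the path; unless something else is named they are given in electronic energy, in the gas phase, at B3LYP-D3(BJ)/def2-SVP. For the bonds, bond orders are Wiberg bond orders in the IAO basis and charges are IAO charges.

Where do the three bonds stand on the way up? The distances from N5 to its two carbon partners are the thing to look at: at 25% of the stretch of the path in which the bonds change the electronic energy at B3LYP-D3(BJ)/def2-SVP in the gas phase is 59.9 kcal/mol above the minimum at the reactant end of the path, with N5-C2 at 1.83 Å (bond order 0.24), C7-N9 at 2.11 Å (0.17), N5-C7 at 1.53 Å (0.88).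

How high is the top? At the saddle point the calculation finds a barrier in electronic energy above the minimum at the reactant end of the path at B3LYP-D3(BJ)/def2-SVP in the gas phase that comes to 75.7 kcal/mol. A second level on the same geometry yields a barrier in electronic energy above the minimum at the reactant end of the path at ωB97M-V/def2-TZVP//B3LYP-D3(BJ)/def2-SVP in the gas phase that comes to 72.8 kcal/mol. The blind forecast of 48.0 kcal/mol for the barrier in electronic energy above the minimum at the reactant end of the path at B3LYP-D3(BJ)/def2-SVP in the gas phase came out 27.7 kcal/mol too low.

Where on the path does this top lie? In the computed profile the transition state comes at 42% of the stretch of the path in which the bonds change. As to its position, the blind forecast that the transition state would be late does not hold: judged by how far the bond changes have come, the transition state is central.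

Which of the two bonds at N5 changes before the other? The midpoints of their changes can be set side by side: N5-C2 reaches half of its change at 35% of the stretch of the path in which the bonds change, and N5-C7 reaches half of its change at 47% of that stretch. Regarding that sequence, the blind forecast that N5-C7 would change before N5-C2 along the path has the numbers leaning against it: they put N5-C2 ahead, though not by enough on every measure for a firm call.

Is there a pause between the shift and the ring closure? The forecast that the path would run in two stages does not hold: the path has a single stage.

What remains is the product end, where the three-membered ring and the new link from C7 to N9 are to be inspected: at 99% of the stretch of the path in which the bonds change the electronic energy at B3LYP-D3(BJ)/def2-SVP in the gas phase is 38.7 kcal/mol above the minimum at the reactant end of the path, with N5-C2 at 1.42 Å (bond order 0.96), C7-N9 at 1.46 Å (0.98), N5-C7 at 2.38 Å (0.04).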